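Here is what the forecaster saw on first meeting this step: `[H]/[N:3]=[CH:5]/[C:4](C)(C#C)[C:9](C)=O>>C#C/[C:4](C)=[CH:5]\[NH:3][C:9](C)=O`. The forecaster pictured one concerted migration of the acetyl group, with C9 bridging C4 and N3 in a four-center array.

What can you read off the drawing yourself? C4 starts as a quaternary carbon, carrying a methyl group, an ethynyl group, the acetyl carbon C9 and the imine carbon C5. N3 carries a hydrogen and a double bond to C5. In the product C9 is bonded to N3, so the bond N3-C9 forms and C9-C4 breaks. C4-C5 rises to a double bond, and N3-C5 drops to a single bond.

How costly should all that be? The forecaster mistakenly reasoned that the carbonyl pi system could accept the electron pair of the breaking bond, a pair that instead goes to C4 and into the C4-C5 pi bond; it also reasoned that the nitrogen lone pair would begin the new bond to C9. It judged that a small cyclic array of this kind would be costly. It also judged that breaking a carbon-carbon single bond without a good anionic leaving fragment would be intrinsically expensive. The forecaster reasoned that a new amide bond in place of a carbon-carbon bond would make the step strongly downhill. That pull was expected to lower the barrier. The forecaster concluded that the costs of the array and of the broken bond would still dominate the barrier.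

And the geometry? The forecaster argued that the four-center arrangement would force both partial bonds to be well developed. It expected C9-C4 to be stretched and N3-C9 to be already shortened at the transition state. From the structures one would expect a central transition state with bond breaking and bond making equally advanced.

For everything that comes now, the level is M06-2X/def2-TZVP//B3LYP-D3(BJ)/def2-SVP in the gas phase and the energies are given in electronic energy, unless something else is named; a barrier is counted from the minimum at the reactant end of the path. The two ends of the path come first, with a -22.2 kcal/mol reaction energy in electronic energy between the minima at the two ends of the path at M06-2X/def2-TZVP//B3LYP-D3(BJ)/def2-SVP in the gas phase. Between those ends, the path runs in one stage. How high is the climb? The calculation gives a barrier of 49.6 kcal/mol in electronic energy above the minimum at the reactant end of the path at M06-2X/def2-TZVP//B3LYP-D3(BJ)/def2-SVP in the gas phase. The blind forecast of 38.0 kcal/mol for the barrier in electronic energy above the minimum at the reactant end of the path at M06-2X/def2-TZVP//B3LYP-D3(BJ)/def2-SVP in the gas phase was 11.6 kcal/mol too low.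

Now look at the geometry. The reacting atoms N3, C5, C4 and C9 form a ring of four atoms at the transition state. The breaking bond begins with C9-C4 measuring 1.57 Å at the reactant end of the path. Next comes C9-C4 measuring 2.21 Å at the transition state. The forecast of 2.08 Å for C9-C4 was 0.13 Å too short, which counts as a hit. What about the forming bond? It ends with N3-C9 measuring 1.39 Å at the product end of the path. Step back along the path and you find N3-C9 measuring 1.61 Å at the transition state. The forecast of 1.95 Å for N3-C9 was 0.34 Å too long.

Two more kinds of number help you here, and the bond orders are of Wiberg's kind, in the IAO basis and the charges are IAO charges, at B3LYP-D3(BJ)/def2-SVP. Take the charges atom by atom. N3 carries -0.42 e on N3 at the reactant end of the path, then -0.23 e on N3 at the transition state. C4 carries -0.04 e on C4 at the reactant end of the path, then -0.18 e on C4 at the transition state. C9 carries 0.41 e on C9 at the reactant end of the path, then 0.41 e on C9 at the transition state.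

How far have the bonds come? You find an N3-C9 bond order of 0.70 and a C9-C4 bond order of 0.33. Beside them stand a C4-C5 bond order of 1.08 and an N3-C5 bond order of 1.72. N3-C9 stands at 61% of its change in bond order, and C9-C4 stands at 66% of its change in bond order. On average the two forming and breaking bonds stand at 64% of their change in bond order. At the transition state, C9-C4 and N3-C9 are about equally far along, with a synchronicity of 0.96 at the transition state. As for the position on the path, the blind forecast that the transition state would be central does not hold: this is a late transition state.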